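`CC[CH:5]=[C:6]=O.CC[C:3](C)=[C:7]=O`

Bonds C5-C7 and C6-C3 have to be made in `CC[CH:5]=[C:6]=O.CC[C:3](C)=[C:7]=O>>CC[C@H:5]1[C:6](=O)[C@:3](C)(CC)[C:7]1=O`. The step drawn here, read from left to right, is a [2+2] cycloaddition of two ketenes to a cyclobutane-1,3-dione. On the left stands `CC[CH:5]=[C:6]=O`, a ketene in which C5 carries an ethyl group and a hydrogen and is doubly bonded to C6, the carbon that also bears an oxygen. Beside it stands `CC[C:3](C)=[C:7]=O`, the other ketene, in which C3 carries an ethyl group and a methyl group and is doubly bonded to C7, which likewise bears an oxygen. Of the two new bonds, C5-C7 links the hydrogen-bearing ketene end to the carbonyl carbon of its partner, and C6-C3 links the remaining carbonyl carbon to the end that bears the methyl group. C5-C6 drops to a single bond, and C3-C7 drops to a single bond. No bond is lost outright. The right side is one molecule, `CC[C@H:5]1[C:6](=O)[C@:3](C)(CC)[C:7]1=O`, which contains a four-membered ring with two ketone groups. In that ring, C6 and C7 are the carbonyl carbons, each bonded to both C5 and C3. C5 and C3 are both drawn as stereocentres. The energies are electronic, in the gas phase; the geometries come from B3LYP-D3(BJ)/def2-SVP and stay the same at both levels; by reaction energy is meant the difference between the separate, relaxed molecules of the two sides. This step's reaction energy reads -32.5 kcal/mol at B3LYP-D3(BJ)/def2-SVP and -25.2 kcal/mol at B3LYP-D3(BJ)/def2-TZVP; the shift is +7.3 kcal/mol. For this class (52 counted steps), the median shift is +6.9 kcal/mol, with eight of ten between +6.0 kcal/mol and +8.0 kcal/mol; this step is among those counted and lies inside that span. As to a further step of the class, its reaction energy at B3LYP-D3(BJ)/def2-SVP plus 6.9 kcal/mol stands for the one at B3LYP-D3(BJ)/def2-TZVP, usually to within 1.1 kcal/mol, as far as that span reaches from the median; what the margin covers is the shift's spread among the counted steps, not the error of either level. On this step: -32.5 kcal/mol plus 6.9 kcal/mol gives -25.6 kcal/mol; the calculation at B3LYP-D3(BJ)/def2-TZVP has -25.2 kcal/mol, 0.4 kcal/mol away, inside the margin.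

How often such an estimate holds was counted on some computed cases of the class; for further cases it may hold less often.

For steps of this kind the more reliable ωB97M-V/def2-TZVP puts the reaction energy about 6 kcal/mol lower than B3LYP-D3(BJ)/def2-TZVP does, which would make it about -31 kcal/mol for this step.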